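Bonds first, for this cobalt alkene hydride: `[CoH:4]<-1(<-[C-]#[O+])(<-[P:1](C)(c2ccccc2)C)(<-[CH2:2]=[CH:3]1COc1c2ncn([C@H]3OCc4c(OC3)cccc4)c2ncn1)<-[C-]#[O+]>>[Co:4](<-[C-]#[O+])([C@H:3]([CH3:2])COc1c2c(ncn1)n(cn2)[C@H]1OCc2ccccc2OC1)(<-[P:1](c1ccccc1)(C)C)<-[C-]#[O+]`

C2-H4 forms, and Co4-H4 and Co4-C2 pass into an agostic contact. What happens here is a hydride shift from cobalt to the end carbon of a bound alkene. The ligands on Co4 at the start include dimethylphenylphosphine and two carbon monoxide ligands. The alkene is an allyl ether of a purine, with C3 as its substituted carbon. A neural network potential named OrbMol v2 yielded both energies and geometries; OrbMol v2 was fitted to ωB97M-V/def2-TZVPD, and a small network trained at this level on like steps corrected geometries and energies alike. Now the layout around the metal. The alkene starts lined up with the bond from Co4 to H4. On Co4, P1 starts opposite H4, and at the end it still stands opposite H4. The drawing leaves it out, but at the end H4 and C2 are still held by Co4, an agostic contact.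

The forecaster had the drawing, the kind of step, the method and a note on the starting form, and no number. The forecaster reasoned that the metal began electron-saturated and that insertion left an unsaturated alkyl with an open site. It judged that loss repaid by a new Co4-C3 sigma bond, by the C2-H4 bond, and by an agostic contact from the new methyl group or a weak contact from the ether oxygen. It expected little reorganisation for a small, mobile hydride, and it reasoned that the strongly donating phosphine weakened the metal-hydrogen bond and helped migration, while back-donation held the alkene a little more firmly and partly cancelled that help. It counted crowding near the phosphine and a weak secondary alkyl bond against the step, and it judged that the electron-withdrawing oxygen on the neighbouring carbon strengthened the metal-carbon bond a little. It settled on a low barrier, a slightly downhill step and a fairly early saddle point, with H4 still near the metal and C2-H4 still long.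

Gas-phase electronic energy is meant, measured from the starting form. The step climbs over a 1.2 kcal/mol barrier. The barrier is that of a single initial conformer. The forecast of 7.0 kcal/mol for the barrier ended up 5.8 kcal/mol too high. The second minimum sits 2.8 kcal/mol below the first. That leaves 4.0 kcal/mol for the reverse step. The guess for the end minus the start, -3.0 kcal/mol, proved 0.2 kcal/mol too low.

On to the geometry, starting with the moving hydrogen. At the saddle point C2-H4 is 1.66 Å, after the step 1.24 Å. The guess of 1.72 Å for C2-H4 in the transition state was 0.06 Å too long. Before the step Co4-H4 is 1.47 Å, at the transition state 1.49 Å, after the step 1.62 Å. The guess of 1.55 Å for Co4-H4 at the transition state proved 0.06 Å too long. Co4-C2 is 2.18 Å before the step, 2.14 Å at the saddle and 2.14 Å after the step. The rest of the metal's surroundings go into the notes as well. Co4-C3 is 2.10 Å in the transition structure and 1.99 Å after the step, and C3-C2 moves from 1.37 Å through 1.40 Å at the saddle point to 1.46 Å. Co4-P1 goes from 2.21 Å through 2.19 Å at the saddle point to 2.16 Å. The angle C3-Co4-H4 is 89° at the saddle.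

Caveats to keep beside these numbers: all three points were computed with paired spins, as a singlet. Zero-point energy is not part of the electronic energies, and a hydrogen moves in this step. One barrier of the step, forward or back, is near the error of the method. Forms with the ligands rearranged were not computed. No other reactive group of the molecule was tested. The calculation did not choose which carbon ends on cobalt; the drawing set it.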